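If the bromine on this diene is replaced by a methylsulfonyl group, what happens to the barrier for its ring closure with acrolein?

Let us start with what the drawings show. The bromo member joins `[CH2:3]=[CH:1][C:4](=[CH2:5])Br` to `[CH2:2]=[CH:9]C=O`, and the methylsulfonyl member joins `[CH2:3]=[CH:1][C:4](=[CH2:5])S(C)(=O)=O` to that same partner. The group that varies sits on C4, an inner carbon of the diene. C4 takes part in neither new bond, yet it stands next to C5, one of the two diene ends. Two bonds form: C5 joins C2, the methylene end of acrolein, and C3 joins C9, the carbon that bears the aldehyde group. In the six-membered ring of the product, C1-C4 is the double bond.

From these structures the forecaster reasoned that the diene would supply the electrons and acrolein would accept them. It reasoned that the barrier would be set mostly by how electron-rich the diene was. The forecaster thought the bromo group would give some density back into the diene. It argued that the methylsulfonyl group would drain the diene and leave two electron-poor partners to meet. The forecaster concluded that the bromo member would have the lower barrier, and it judged that a definite gap would separate the two members.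

What follows is electronic energy at ωB97M-V/def2-TZVP on geometries from B3LYP-D3(BJ)/def2-SVP in the gas phase wherever nothing else is named, with each barrier counted from the separated molecules. On the ordering of the two members, the blind forecast that the bromo member would have the lower barrier does not hold: the barrier in electronic energy above the separated molecules at ωB97M-V/def2-TZVP//B3LYP-D3(BJ)/def2-SVP in the gas phase for the methylsulfonyl member, 14.2 kcal/mol, is lower than that for the bromo member, 16.9 kcal/mol. For the size of the separation, the blind forecast of 3.0 kcal/mol for the gap by which the bromo member would lie below the other, both barriers taken in electronic energy above the separated molecules at ωB97M-V/def2-TZVP//B3LYP-D3(BJ)/def2-SVP in the gas phase, came out 5.7 kcal/mol too large. From one member to the other, the barrier in electronic energy above the separated molecules at ωB97M-V/def2-TZVP//B3LYP-D3(BJ)/def2-SVP in the gas phase of the bromo member lies 2.7 kcal/mol above that of the methylsulfonyl member.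

Now look at the transition states, where the reacting atoms form a ring of six atoms; both members are exo, with acrolein's carbonyl group s-cis to the reacting C2-C9 double bond. The group on C4 stands next to C5. The bond to ask about now is C5-C2. Bond orders are Wiberg bond orders in the IAO basis, at B3LYP-D3(BJ)/def2-SVP. Set side by side, the two members are about the same in the C5-C2 distance, the share of its change in bond order that C3-C9 has made and the share of its change in bond order that C5-C2 has made, all at the transition state. Within the bromo member, C5-C2 at the transition state of the bromo member, 2.05 Å, is shorter than C3-C9, 2.61 Å, and C5-C2 is further along than C3-C9 at the transition state of the bromo member. Turning to the methylsulfonyl member, C3-C9 at the transition state of the methylsulfonyl member, 2.56 Å, is longer than C5-C2, 2.07 Å, and at the transition state of the methylsulfonyl member, C3-C9 is less advanced than C5-C2. The remaining new bond is C3-C9, and across the pair C3-C9 at the transition state of the bromo member, 2.61 Å, is longer than that bond at the transition state of the methylsulfonyl member, 2.56 Å. As for the position along the path, the transition state is early in both members.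

Where the step ends, the reaction energy in electronic energy between the separate, relaxed molecules of the two sides at ωB97M-V/def2-TZVP//B3LYP-D3(BJ)/def2-SVP in the gas phase for the bromo member, -46.9 kcal/mol, is higher than that for the methylsulfonyl member, -49.6 kcal/mol. For the same two transition states, the barrier in electronic energy above the separated molecules at B3LYP-D3(BJ)/def2-SVP in the gas phase for the methylsulfonyl member, 7.1 kcal/mol, is lower than that for the bromo member, 9.5 kcal/mol.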